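Notes on this one, for later. The forecaster could see the structures, the bonds that change, the level and the medium; it could see none of the calculated numbers. The step as drawn:

`c1(ccccc1)-c1cn(c2nc(N)n[c:1]([Cl:7])c12)Cc1ncc(C)c(c1C)OC.C[S-:2]>>Cc1cnc(c(c1OC)C)Cn1cc(-c2ccccc2)c2[c:1](nc(nc21)N)[S:2]C.[Cl-:7]`

What happens here is an attack by an anion at a halogen-bearing aromatic carbon. The substrate holds a six-membered ring with two nitrogens, fused to a five-membered ring. An amino group stands between those two nitrogens, and a phenyl group stands on the five-membered ring. C1, which bears Cl7, belongs to the ring with the two nitrogens. The methanethiolate carries its negative charge on S2. C1-S2 forms and C1-Cl7 breaks, and chloride is the second product.

The forecaster reasoned that contacts with hydrogens of the substrate would stabilise the anion beforehand, so the barrier should be a real climb. It reasoned that the two ring nitrogens should accept negative charge and activate C1. The forecaster argued that the fused pyrrole ring and the amino group would donate electron density against that activation. It judged that the phenyl group should hinder the approach somewhat. The forecaster thought of thiolate as a soft, stabilised anion that would be less aggressive for that reason. The forecaster concluded that these features would offset the activation in part.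

For the transition state, the forecaster reasoned that chloride should be a good leaving group. It pictured C1 as pyramidalised, with sulfur and chlorine both partly bonded. It expected the electron-rich ring to favour an advanced sulfur attack with noticeable chlorine loosening. The sulfur distance would stay well beyond a normal aryl sulfide bond. The chlorine distance should be stretched moderately beyond its ground-state length.

Now the calculation. Both geometries and energies were produced by a neural network potential, OrbMol v2. The zero is the partners' complex, with gas-phase electronic energy.

The climb comes out as an 8.3 kcal/mol barrier. The blind guess of 17.0 kcal/mol for the barrier came out 8.7 kcal/mol too high. Across the whole step, the computation gives a -31.0 kcal/mol reaction energy from start to end of the path, where the products stay together as one complex. The start is one located arrangement of the partners, in one conformer, which need not be the lowest.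

Next, the transition state itself. GFN2-xTB provided charges and Wiberg bond orders. On the two partners, the methanethiolate has given up electron density at the saddle point, and the substrate has taken up electron density at the saddle point. The bond orders there give C1-S2 with a bond order of 0.37 in the transition structure, beside C1-Cl7 with a bond order of 0.90.

Then the distances, taking the new bond. The optimised saddle point has C1-S2 at 2.42 Å at the saddle. The forecast of 2.25 Å for C1-S2 was 0.17 Å too short. For comparison, the product structure has a C1-S2 separation of 1.76 Å in the path's last minimum.

Now the bond to chlorine. The reactant has a C1-Cl7 distance of 1.73 Å at the reactant end of the path, and the saddle point has a C1-Cl7 distance of 1.78 Å at the saddle point. The guess of 2.08 Å for C1-Cl7 turned out 0.30 Å too long. The potential was built to copy ωB97M-V with def2-TZVPD. To agree with DFT on similar steps, the energy of the saddle point was lowered by three tenths of a kcal/mol.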